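The forecaster thought first of a dipole with three atoms in a row, and it reasoned that a carbon-hydrogen single bond, not a double bond, would be laid across the two outer atoms. The reactants are `C[CH-:6]/[NH+:4]=[N:8]/N` and `[H]/N=[CH:3]\N`, and the product is `[H]/N=[C:3](\N)[N:8](N)[NH:4][CH2:6]C`. As drawn, C6 bears a formal negative charge and N4 a formal positive one, and the product has no formal charges. C6-H3 forms, N8-C3 forms and C3-H3 breaks, and the reacting atoms C6, N4, N8, C3 and H3 make up a ring of five atoms at the transition state.

On the barrier, the forecaster reasoned that the bond from a trigonal carbon to its hydrogen would be costly to break. It also thought that C3 would have to accept a new partner while it kept H3, an arrangement that it judged to be poor. The forecaster argued that the lone pairs of the amino group on N8 and of the nitrogens on C3 would repel one another. The forecaster concluded that the barrier should exceed that of an ordinary cycloaddition of a dipole.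

On the geometry, the forecaster pictured C6 as a strongly basic centre that should pull hard on H3. The bond from C3 to H3 was therefore expected to be clearly stretched. The bond between N8 and C3 was expected to remain long at the saddle point. The forecaster argued that loss of the formal charges should release much energy, and it reasoned that the saddle point should for that reason not stand close to the product. Weighing a stretched bond to hydrogen against a long contact of the two heavy atoms, the forecaster judged that the transition state would be central.

Bond orders (Wiberg, IAO basis) and IAO charges are ours, at B3LYP-D3(BJ)/def2-SVP on the geometries of the RGD1 data set. The saddle point and the energies are that set's own: electronic energies at B3LYP-D3/TZVP in the gas phase, each side as the set optimised it, each molecule on its own. The set assigned the saddle point to this reaction with a trained classifier, and it reports no path followed from it at a DFT level.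

The optimised saddle point has a C3-H3 distance of 1.38 Å at the transition state. On this breaking bond, the forecast of 1.40 Å for C3-H3 is 0.02 Å longer than the calculated value and counts as a hit. The hydrogen sits between two carbons, with a C6-H3 distance of 1.37 Å. The heavy-atom contact comes next, with an N8-C3 distance of 2.11 Å. The forecast of 2.15 Å for N8-C3 is 0.04 Å longer than the calculated value and counts as a hit.

The bond orders describe the same picture in another measure: a C3-H3 bond order of 0.45, a C6-H3 bond order of 0.48 and an N8-C3 bond order of 0.39. Inside the dipole the analysis finds a C6-N4 bond order of 1.18 and an N8-N4 bond order of 1.21. Expressed as shares of each bond's change, C6-H3 has made 51% of its change in bond order, and C3-H3 has made 51% of its change in bond order. For the bond of the two heavy atoms, N8-C3 has made 40% of its change in bond order. On average the three forming and breaking bonds stand at 47% of their change in bond order. As to where the saddle point stands between the two sides, the blind forecast that the transition state would be central holds: the saddle point is central.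

The energies remain. The step has a -33.5 kcal/mol reaction energy. The back reaction faces a reverse barrier above the product that comes to 66.9 kcal/mol. In the forward direction the calculation gives a barrier of 33.4 kcal/mol above the separate reactants. Against this number, the blind forecast of 40.0 kcal/mol for the barrier lies 6.6 kcal/mol over the calculated value.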